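In `C=CC[N+:7](=[CH2:2])[O-:9].C1CC1[C:6]#[CH:8]>>C=CC[N:7]1[CH2:2][CH:8]=[C:6](C2CC2)[O:9]1`, C2-C8 forms and O9-C6 forms, C2-N7 drops to a single bond, and C8-C6 drops to a double bond. Two bonds are thus new, and none breaks outright. N7-O9 is drawn as a single bond on both sides of the arrow.

The partner on the left is a nitrone. C2 is a methylene end doubly bonded to N7, N7 bears the allyl group and a formal positive charge, and O9 bears a formal negative charge. The partner on the right is a terminal alkyne: C8 carries the hydrogen and C6 carries the cyclopropyl group.

The chain C2, N7, O9 has two ends, C2 and O9, and these are the atoms that take up new partners. The orientation can be read from the labels: C2 goes to the hydrogen-bearing C8, and O9 goes to the cyclopropyl-bearing C6. At the saddle point the reacting atoms form a ring of five atoms: C2, C8, C6, O9 and N7.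

Counting neighbours, including hydrogens, gives the same account. O9 goes from one neighbour to two, C2 from three to four, C8 and C6 each from two to three, while N7 keeps its three. The product holds a ring running through N7, C2, C8, C6 and O9, and its one ring double bond lies between C8 and C6. Its drawing carries no formal charges. The allyl group and the three-membered cyclopropyl ring appear in the product just as they appear in the reactants. All of these changes belong to one reaction step. How high does its saddle point stand?

Energies are electronic, at B3LYP-D3(BJ)/def2-SVP; the barrier is counted from the complex of the two partners; each number in a solvent rests on single points at the gas-phase geometries and is set against the gas phase; 0.5 kcal/mol or less counts as about the same. The calculation finds a barrier of 14.6 kcal/mol in the gas phase for this cycloaddition. The conductor-like model raises the barrier by 1.9 kcal/mol in acetonitrile and raises it by 1.1 kcal/mol in toluene. SMD raises the barrier by 1.7 kcal/mol in acetonitrile and raises it by 0.8 kcal/mol in toluene. Which of the two continuum models is used, the conductor-like one or SMD, moves the barrier by no more than 0.5 kcal/mol for either solvent. The charges are IAO charges. The labelled atoms are C2, N7 and O9 of the nitrone and C6 and C8 of the alkyne; at them C2-C8 forms, O9-C6 forms, C2-N7 drops to a single bond, C8-C6 drops to a double bond, and N7-O9 is drawn single on both sides. At the transition state the labelled atoms bear 0.21 e less charge, signs aside, than at the reactant end of the path. Take 100 steps computed alike whose labelled atoms bear over 0.10 e less charge, signs aside, at the transition state: acetonitrile in the conductor-like model lowers the barrier in 31 of them, leaves it about the same in 36 and raises it in 33; this step is among the 33 with the higher barrier; in SMD acetonitrile raises this step's barrier.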